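`O=[S@:4](c1ccc(C(F)(F)F)cc1)[O:2][CH2:9][CH:7]=[CH2:1]`

Two bonds are on the board today: C1-S4 has to be made and C9-O2 has to be broken, and you can read both from this reaction: `O=[S@:4](c1ccc(C(F)(F)F)cc1)[O:2][CH2:9][CH:7]=[CH2:1]>>O=[S@@:4](c1ccc(C(F)(F)F)cc1)([CH2:1][CH:7]=[CH2:9])=[O:2]`. As drawn, from left to right, this step is a [2,3] rearrangement of an allyl sulfinate to an allyl sulfone. What is the molecule on the left? It is a sulfinate whose sulfur, S4, carries three groups as drawn: a doubly bound oxygen, an aryl ring and the singly bound O2. That aryl ring is a benzene ring with a trifluoromethyl group para to S4. From O2 you walk along the allyl chain: C9 is a methylene carbon, C7 bears one hydrogen, and C1 is a methylene end, doubly bound to C7. And on the right? In the sulfone, S4 carries the aryl ring, two doubly bound oxygens, one of them O2, and the carbon C1. Now take the changes one at a time. C9-O2 breaks. C1-S4 forms, at the other end of the three-carbon chain. Where does the double bond of the chain go? C1-C7 drops to a single bond and C7-C9 rises to a double bond, and C9 is now the methylene end. O2-S4 rises to a double bond. Count the neighbours of S4: three on the left, four on the right. At the saddle point, the reacting atoms form a ring of five atoms. The barriers told here are electronic energies, all at B3LYP-D3(BJ)/def2-SVP; the geometries are those optimised in the gas phase, and a solvent model enters by single-point energies on them; a barrier is counted from the reactant at its lowest located minimum. For this step a barrier of 35.1 kcal/mol in the gas phase stands beside one of 33.6 kcal/mol in a conductor-like polarizable continuum model of toluene; the shift with the change of medium is -1.5 kcal/mol. Across the 96 steps counted in this class, the median of the shifts is -1.7 kcal/mol, and -2.4 kcal/mol to -1.4 kcal/mol is the span of eight in ten; this step is one of the counted; it lies within that span. Turning to a further step of this class, take 1.7 kcal/mol off the value in the gas phase, and the result estimates that step's barrier in the conductor-like model of toluene, the margin being 0.7 kcal/mol, the span's greatest distance from the median; the margin tells how well the one medium's barrier can stand in for the other's, nothing on the continuum model's accuracy. Carried out on this step, the rule gives 35.1 kcal/mol less 1.7 kcal/mol, that is 33.4 kcal/mol; in the conductor-like model of toluene the calculation finds 33.6 kcal/mol; the gap, 0.2 kcal/mol, lies inside the margin; had nothing been taken off, 1.5 kcal/mol would lie between the two.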